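`[OH+]=C(/[CH:6]=[CH:1]/F)/[CH:2]=[CH:3]/C(F)(F)F`

Which bonds change in this step, what does the product bear at the reacting atoms, and what barrier does the step have?

A fluorine on C1 and a trifluoromethyl group on C3 are the groups at the two reacting ends of the cation in `[OH+]=C(/[CH:6]=[CH:1]/F)/[CH:2]=[CH:3]/C(F)(F)F>>OC1=[CH:2][C@@H:3](C(F)(F)F)[C@H:1](F)[CH+:6]1`. The step drawn here, read from left to right, is a Nazarov cyclisation.

The reactant is a protonated ketone. Its central carbon carries the positively charged oxygen, with the hydrogen on that oxygen, and two alkenyl arms. One arm runs from the central carbon to C6, which is double-bonded to C1. The other runs to C2, which is double-bonded to C3. Each of C1, C2, C3 and C6 bears one hydrogen. Both double bonds are drawn trans, each with its fluorine or trifluoromethyl group across from the central carbon. The species is open-chain and carries one positive charge.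

The two end carbons join: the C1-C3 bond forms. The C1-C6 bond drops to a single bond, and the C2-C3 bond drops to a single bond. No bond breaks.

The product is a five-membered carbocycle. C1 and C3 are now neighbouring saturated ring members, and each is a stereocentre with a defined configuration as drawn. C1 keeps its fluorine and its hydrogen, and C3 keeps its trifluoromethyl group and its hydrogen. The positive charge is drawn on C6, and the former carbonyl carbon now bears a neutral hydroxy group and a double bond to C2.

Counted from the reactant at its lowest located minimum: electronic energies, gas phase, geometries from B3LYP-D3(BJ)/def2-SVP throughout. At B3LYP-D3(BJ)/def2-SVP this step's barrier is 24.6 kcal/mol, at B3LYP-D3(BJ)/def2-TZVP 24.4 kcal/mol: a move by -0.2 kcal/mol. Eight of ten of the 73 steps of its class computed alike show a move between -1.4 kcal/mol and +0.2 kcal/mol, with a median of -0.4 kcal/mol: this step lies inside that span. Between B3LYP-D3(BJ)/def2-SVP and B3LYP-D3(BJ)/def2-TZVP the class's median move is small, -0.4 kcal/mol: on a next step of this class computed alike it is the allowance that counts: 1.0 kcal/mol around the barrier at B3LYP-D3(BJ)/def2-SVP with the median added, as in eight of ten or more of these steps. This step's own sum, 24.2 kcal/mol, misses its barrier at B3LYP-D3(BJ)/def2-TZVP by 0.2 kcal/mol: within the allowance; taken as it is, the barrier at B3LYP-D3(BJ)/def2-SVP misses that at B3LYP-D3(BJ)/def2-TZVP by 0.2 kcal/mol; this step is one of the 73 steps counted.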